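Student: When the nitrile oxide `[O-:7][N+:3]#[C:9]C1CC1` adds to the chloro enal `O=C/[CH:1]=[CH:2]/Cl`, where on the path does the energy peak, and which of the two new bonds closes first?

Tutor: Start with the ring of five reacting atoms at the transition state: C9, N3 and O7 from the nitrile oxide, C1 and C2 from the alkene. With labels, the partners are `C1CC1[C:9]#[N+:3][O-:7]` and `O=C/[CH:1]=[CH:2]/Cl`, and the product is `O=C[C@H:1]1[O:7][N:3]=[C:9](C2CC2)[C@@H:2]1Cl`. C9 carries the cyclopropyl group and is triply bonded to N3, which bears the formal positive charge. O7 bears the formal negative charge. On the alkene, C1 carries the aldehyde group and C2 carries the chlorine.

Now read off what must happen. C9-C2 forms. O7-C1 forms. C9-N3 drops to a double bond, and C2-C1 drops to a single bond. The product is a five-membered ring in which O7 is joined to C1 and C9 is joined to C2, with the aldehyde group and the chlorine on neighbouring ring carbons.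

That leaves several open questions. How high is the barrier? Where on the path does the transition state lie? Do the two new bonds close together or one after the other?

Two conventions before we walk the path. On how bonding is counted, bond orders are Wiberg bond orders in the IAO basis. On energies, what follows is electronic energy at B3LYP-D3(BJ)/def2-SVP in the gas phase wherever nothing else is named, with each barrier counted from the complex of the two partners.

Begin near the reactant end and look at the two gaps, carbon to carbon and oxygen to carbon. In the calculation, at 4% of the stretch of the path in which the bonds change the electronic energy at B3LYP-D3(BJ)/def2-SVP in the gas phase is 7.9 kcal/mol above the complex of the two partners, with C9-C2 at 2.47 Å (bond order 0.08), O7-C1 at 2.58 Å (0.05).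

Next, look for the top of the profile. On its position, the transition state comes at 33% of the stretch of the path in which the bonds change. The height there comes out as a 14.2 kcal/mol barrier in electronic energy above the complex of the two partners at B3LYP-D3(BJ)/def2-SVP in the gas phase. A second treatment on the same geometry gives a 16.9 kcal/mol barrier in electronic energy above the complex of the two partners at ωB97M-V/def2-TZVP//B3LYP-D3(BJ)/def2-SVP in the gas phase.

Now pass over the top toward the product and look again at the same two contacts, keeping an eye on each bond order. On the product side, at 73% of the stretch of the path in which the bonds change the electronic energy at B3LYP-D3(BJ)/def2-SVP in the gas phase is 6.0 kcal/mol below the complex of the two partners, with C9-C2 at 1.58 Å (bond order 0.91), O7-C1 at 1.97 Å (0.60).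

You can set the two pairs of distances and bond orders side by side yourself and see what each contact has done between those two places.

Your last question was about sequence. Each new bond has a place on the path where its change reaches the midpoint. For the carbon-carbon contact, C9-C2 reaches half of its change at 40% of the stretch of the path in which the bonds change. For the oxygen-carbon contact, O7-C1 reaches half of its change at 60% of that stretch. As for the sequence itself, along the path C9-C2 changes before O7-C1.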